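`[CH:6]#[N+:1][O-:8].c1coc([C:9]#[N:7])n1>>c1coc(-[c:9]2[o:8][n:1][cH:6][n:7]2)n1`

`FC(F)(F)[C:6]#[N+:1][O-:8].c1coc([C:9]#[N:7])n1>>FC(F)(F)[c:6]1[n:1][o:8][c:9](-c2ncco2)[n:7]1`

As drawn, from left to right, either reaction is a 1,3-dipolar cycloaddition of a nitrile oxide to a cyano group.

The single change between the two structures is the group on C6: a hydrogen atom in the hydrogen member, a trifluoromethyl group in the trifluoromethyl member. One reactant in each member is a nitrile oxide, in which C6 is triple-bonded to N1, and N1, with a formal positive charge, is bonded to O8, with a formal negative charge. The other reactant, the same molecule in both members, is an oxazole that carries a cyano group on the ring carbon flanked by the ring oxygen and the ring nitrogen; C9 is the cyano carbon and N7 the cyano nitrogen. In both members C6-N7 forms and O8-C9 forms, and no bond breaks as drawn: C6 and N1 remain joined, as do N7 and C9, and N1 remains bonded to O8. The changed group stands directly on an atom that gains a bond. Each product is an oxadiazole, a five-membered ring of C6, N1, O8, C9 and N7, with the oxazole attached at C9 and, on C6, the hydrogen atom or the trifluoromethyl group that the nitrile oxide brought.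

The kind of energy and the medium stay the same throughout: electronic energy, in the gas phase; a barrier means, for both members, the height above the separated molecules; the energies at both levels rest on the geometries optimised at B3LYP-D3(BJ)/def2-SVP; which barrier is the lower is said only for gaps over 1.0 kcal/mol.

The hydrogen member's barrier stands at 16.3 kcal/mol and the trifluoromethyl member's at 15.2 kcal/mol at B3LYP/def2-SVP; between the two lies a gap of 1.1 kcal/mol, the trifluoromethyl member being the lower.

The barriers at B3LYP-D3(BJ)/def2-SVP are 12.6 kcal/mol for the hydrogen member and 11.0 kcal/mol for the trifluoromethyl member; between the two lies a gap of 1.6 kcal/mol, the trifluoromethyl member being the lower.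

With the change of level the hydrogen member's barrier moves by -3.7 kcal/mol and the trifluoromethyl member's by -4.2 kcal/mol; with its sign, as the trifluoromethyl member's barrier less the hydrogen member's, the gap reads -1.1 kcal/mol and then -1.6 kcal/mol: a move of 0.5 kcal/mol.

For the 60 pairs counted in this class, which 45 reactions make up, by size, the median move is 4.8 kcal/mol for a barrier and 0.5 kcal/mol for a gap, and eight gaps of ten move by 0.8 kcal/mol or less; 44 of the pairs have a gap that is called at B3LYP/def2-SVP: at B3LYP-D3(BJ)/def2-SVP the order is kept in 41 of these, turned round in none and too close to call in 3; this pair is one of those counted.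

With a further pair of the class in view, the gap at B3LYP/def2-SVP stands for the gap at B3LYP-D3(BJ)/def2-SVP, give or take 0.8 kcal/mol in eight cases of ten; a single barrier is another matter: its median move, 4.8 kcal/mol, is at least twice the gap's, 0.5 kcal/mol; the 0.8 kcal/mol comes from the spread of the gaps' moves and says nothing of the error of either level.

Here the gap moves by 0.5 kcal/mol, which is within the allowance of 0.8 kcal/mol; the trifluoromethyl member has the lower barrier at B3LYP/def2-SVP and at B3LYP-D3(BJ)/def2-SVP alike: the order holds.

How often such an estimate holds was counted on some computed cases of the class; for further cases it may hold less often.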